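The first thought on seeing these structures would be a four-atom unit in the ketene and a two-atom unit in the aldehyde. The reaction as drawn is `c1ccc(O[C:6]([CH:8]=[C:1]=[O:10])=[O:9])cc1.CC[CH:7]=[O:2]>>CC[C@@H:7]1[O:9][C:6](Oc2ccccc2)=[CH:8][C:1](=[O:10])[O:2]1`. The step drawn here, read from left to right, is a [4+2] cycloaddition of an alpha-oxoketene with a carbonyl compound to a 1,3-dioxin-4-one. Partner A is `[O:10]=[C:1]=[CH:8][C:6](=[O:9])Oc1ccccc1`, which bears C1, C6, C8, O9 and O10, and partner B is `CC[CH:7]=[O:2]`, which bears O2 and C7.

In partner A, C1 is the central carbon of the ketene and carries O10 through a double bond; a second double bond joins it to C8. C8 is bonded to C6, and C6 bears O9 as the ester carbonyl oxygen and also the phenoxy group. In partner B, O2 is the carbonyl oxygen, double-bonded to C7, and C7 carries the ethyl group and one hydrogen. Two bonds form, O9-C7 and C1-O2. C6-C8 rises to a double bond, and O9-C6, C8-C1 and C7-O2 each drop to a single bond. The product holds a six-membered ring. The phenoxy group stays on C6 and the ethyl group stays on C7.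

The forecaster reasoned that C1 would be a strong electrophile because the cumulated carbonyl and the conjugated ester would both draw electron density away from it. The forecaster judged the aldehyde oxygen O2 to be a decent donor. O2 should therefore approach C1 first and be well advanced at the saddle point. The ester oxygen O9 was thought to be a much weaker nucleophile, so O9-C7 should lag and still be long there. The forecaster reasoned that the lone pair on O9 could reach C7 without twisting the conjugated system, and that this would ease the climb. The forecaster expected the ring closure to release energy, and it concluded that the transition state should be early. From this the forecaster inferred a barrier above the complex and a length for each forming bond.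

Which motion carries the system across the saddle point? The calculation finds a single imaginary frequency of 129i cm-1. C1-O2 makes up 59% of the stretching of the two forming bonds in the imaginary mode, and O9-C7 makes up 41% of the stretching of the two forming bonds in the imaginary mode.

How far apart do the reacting atoms stand at the top of the path? The optimised structure has a C1-O2 distance of 1.91 Å at the transition state. The forecast of 1.90 Å for C1-O2 was 0.01 Å too short, which counts as a hit. The finished ring holds a C1-O2 distance of 1.40 Å at the product end of the path. The second forming bond comes out with an O9-C7 distance of 2.21 Å at the transition state. The forecast of 2.40 Å for O9-C7 was 0.19 Å too long. In the finished ring stands an O9-C7 distance of 1.44 Å at the product end of the path.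

Distances are one measure of progress, and the electrons give another. The charges are IAO charges and the bond orders are of Wiberg's kind, in the IAO basis, at B3LYP-D3(BJ)/def2-SVP. The bond order of O9-C7 at the transition state, 0.15, is smaller than that of C1-O2, 0.33. O9-C7 has made 16% of its change in bond order at the transition state, and C1-O2 has made 34% of its change in bond order. The two forming bonds have made 25% of their change in bond order on average. The blind forecast that the transition state would be early holds: the transition state is early.

What of the bonds inside each partner? The frame of partner A has a bond order of 1.18 for C6-C8 at the transition state, a bond order of 1.59 for O9-C6 and a bond order of 1.45 for C8-C1. The carbonyl of partner B shows a bond order of 1.67 for C7-O2.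

How much charge crosses between the two molecules on the way up? In the computed structure, partner A has taken up 0.15 e of charge at the transition state, and partner B has given up 0.15 e of charge at the transition state.

The remaining questions concern energy. Energies are given in electronic energy at ωB97M-V/def2-TZVP//B3LYP-D3(BJ)/def2-SVP in the gas phase, unless something else is named, and a barrier is counted from the complex of the two partners. Bending each molecule into its saddle-point shape has a price, and the electronic distortion energy of partner A at B3LYP-D3(BJ)/def2-SVP in the gas phase, 16.7 kcal/mol, is larger than that of partner B, 4.0 kcal/mol. Holding the distorted partners to each other is an electronic interaction energy of -21.7 kcal/mol between the two distorted partners at the transition state at B3LYP-D3(BJ)/def2-SVP in the gas phase. Across the whole path, the calculation gives a reaction energy of -15.0 kcal/mol in electronic energy between the minima at the two ends of the path at ωB97M-V/def2-TZVP//B3LYP-D3(BJ)/def2-SVP in the gas phase.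

How high is the climb itself? The barrier in electronic energy above the complex of the two partners in the gas phase, always with the saddle point and the minima on both sides as optimised at B3LYP-D3(BJ)/def2-SVP, comes to 5.9 kcal/mol at B3LYP-D3(BJ)/def2-SVP, 4.6 kcal/mol at PBE0-D3(BJ)/def2-SVP, 8.8 kcal/mol at ωB97X-D/def2-SVP, 11.1 kcal/mol at ωB97X-D/def2-TZVP and 9.6 kcal/mol at ωB97M-V/def2-TZVP. The blind forecast of 11.0 kcal/mol for the barrier in electronic energy above the complex of the two partners at ωB97M-V/def2-TZVP//B3LYP-D3(BJ)/def2-SVP in the gas phase was 1.4 kcal/mol too high, which counts as a hit.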